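`COc1cccc(-[n:3]2[n:2][c:4](C)[o:5][c:6]2=O)c1`

Start with what the drawing can vouch for. The reactant holds a five-membered ring. N3 carries an aryl ring with a methoxy group on it, and its neighbours in the ring are N2 and C6. C4 carries a methyl group and sits between N2 and O5. C6 carries the carbonyl oxygen and sits between O5 and N3. As drawn, the step is `COc1cccc(-[n:3]2[n:2][c:4](C)[o:5][c:6]2=O)c1>>COc1cccc([N-:3][N+:2]#[C:4]C)c1.O=[C:6]=[O:5]`. As drawn, from left to right, this step is a loss of carbon dioxide from a 1,3,4-oxadiazol-2(3H)-one to a nitrile imine.

Two bonds break, C4-O5 and N3-C6. Which bonds survive? C4-N2, N2-N3 and C6-O5 stay in place, and C6-O5 rises to a double bond in carbon dioxide. In the drawn nitrile imine, N3 bears a formal negative charge and N2 a formal positive one, and N2 is triply bonded to C4.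

What would one expect from the drawing alone? The forecaster reasoned that C4-O5 should be the weaker and more polar bond, so it should lengthen first. N3-C6 should lag, held by the lone pair on N3. The forecaster pictured two stages, with N3-C6 breaking in a second stage past the transition state. It argued that the product side would be high in energy, so the transition state should sit late. The forecaster guessed a height for the barrier of a ring that would fragment unassisted in the gas phase.

Now to the path itself, and first to the terms of the test: energies are given in electronic energy at B3LYP-D3(BJ)/def2-SVP in the gas phase, unless something else is named, and a barrier is counted from the minimum at the reactant end of the path. The charges are IAO charges and the bond orders are of Wiberg's kind, in the IAO basis.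

Look at C4-O5 and N3-C6 near the top of the climb: how much of each bond survives? 51% into the stretch of the path in which the bonds change, the electronic energy at B3LYP-D3(BJ)/def2-SVP in the gas phase stands at 53.8 kcal/mol above the minimum at the reactant end of the path; C4-O5 is 2.27 Å long (bond order 0.17), N3-C6 is 1.72 Å long (0.59).

Where, then, does the transition state lie? The transition state lies at 54% of the stretch of the path in which the bonds change. The blind forecast that the transition state would be late holds: judged by how far the bond changes have come at the transition state, 70% on average (under 40% early, over 60% late), the transition state is late; the per cent of the stretch says where it lies on the way, which is another measure.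

Do C4-O5 and N3-C6 change in step, or one after the other? C4-O5 reaches half of its change at 29% of the stretch of the path in which the bonds change, and N3-C6 reaches half of its change at 52% of that stretch. At the transition state, C4-O5 is further along than N3-C6. As to the sequence, the blind forecast that C4-O5 would change before N3-C6 along the path holds: along the path N3-C6 lags behind C4-O5.

How high is the barrier? The calculation gives a 59.4 kcal/mol barrier in electronic energy above the minimum at the reactant end of the path at ωB97M-V/def2-TZVP//B3LYP-D3(BJ)/def2-SVP in the gas phase. Beside it stands a 53.9 kcal/mol barrier in electronic energy above the minimum at the reactant end of the path at B3LYP-D3(BJ)/def2-SVP in the gas phase. The blind forecast of 37.0 kcal/mol for the barrier in electronic energy above the minimum at the reactant end of the path at B3LYP-D3(BJ)/def2-SVP in the gas phase lies 16.9 kcal/mol under the calculated value.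

What is left of N3-C6 further on, and does O5 keep any hold on C4? 99% into the stretch of the path in which the bonds change, the electronic energy at B3LYP-D3(BJ)/def2-SVP in the gas phase stands at 45.5 kcal/mol above the minimum at the reactant end of the path; C4-O5 is 2.77 Å long (bond order 0.01), N3-C6 is 2.25 Å long (0.13). At 99% of that stretch the path is not yet at its end: the energy there lies 7.0 kcal/mol above the minimum at the product end of the path. The step carries a reaction energy of 38.5 kcal/mol in electronic energy between the minima at the two ends of the path at B3LYP-D3(BJ)/def2-SVP in the gas phase.

And the shape of the path as a whole? The blind forecast that the path would run in two stages does not hold: the path has a single stage.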